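In `FC(F)[c:9]1nc[cH:5][n:7][n:8]1.CC(=O)C(C)(C)[C:4]#[CH:6]>>CC(=O)C(C)(C)[c:4]1[cH:5]cn[c:9](C(F)F)[cH:6]1.[N:7]#[N:8]`, the bonds C9-C6 and C5-C4 have to be made, and the bonds C9-N8 and N7-C5 have to be broken. The ring `FC(F)[c:9]1nc[cH:5][n:7][n:8]1` has six members, three of them nitrogen atoms. Within it, C9 carries the difluoromethyl group and is bonded to N8, N8 is bonded to N7, and N7 is bonded to C5. The alkyne `[CH:6]#[C:4]C(C)(C)C(C)=O` offers C6, which bears hydrogen, and C4, which bears a quaternary carbon with two methyl groups and an acetyl group. C6 is to bind C9, and C4 is to bind C5. N7 and N8 leave as `N#N`, while C4, C5, C6 and C9 stay in the new ring of `CC(=O)C(C)(C)c1ccnc(C(F)F)c1`.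

What kind of step is this, and does anything stop on the way from the two molecules to the two products? The step drawn here, read from left to right, is a Diels-Alder reaction of a triazine or pyridazine with an alkyne in which dinitrogen leaves in the same kinetic step. From the saddle point the path followed at this level leads down to the aromatic ring and dinitrogen; at the bicyclic adduct's geometry, far below the saddle point, it crosses a nearly flat shelf, falling only a little, without stopping at a minimum: on this path cycloaddition and loss of dinitrogen are one step.

How high is the saddle point of this step? What follows is electronic energy at ωB97M-V/def2-TZVP on geometries from B3LYP-D3(BJ)/def2-SVP in the gas phase, with each barrier counted from the separated molecules, wherever nothing else is named. The calculation gives the step a barrier of 19.2 kcal/mol above the separated molecules, in electronic energy at ωB97M-V/def2-TZVP//B3LYP-D3(BJ)/def2-SVP in the gas phase.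

From which other point can the count start? The reactant end of the path is a minimum of its own. That starting point gives the step a barrier of 25.4 kcal/mol above the complex of the two partners, in electronic energy at ωB97M-V/def2-TZVP//B3LYP-D3(BJ)/def2-SVP in the gas phase. The two zeros can also be set side by side in the energies that came with the geometries. Counted from the complex of the two partners the barrier in electronic energy at B3LYP-D3(BJ)/def2-SVP in the gas phase is 9.8 kcal/mol higher than counted from the separated molecules. Keep basis-set superposition in mind: with a double-zeta basis, partners that sit close use each other's basis functions, so the complex and the saddle point both come out a few kcal/mol too low relative to the separated molecules.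

What do other levels of theory give on the same structures? Keeping the structures of the saddle point and of the minima on both sides as B3LYP-D3(BJ)/def2-SVP gave them, the barrier in electronic energy above the separated molecules in the gas phase is 13.7 kcal/mol at B3LYP-D3(BJ)/def2-SVP, 24.3 kcal/mol at B3LYP/6-31G(d), 15.6 kcal/mol at PBE0-D3(BJ)/def2-TZVP, 20.4 kcal/mol at ωB97X-D/6-311+G(d,p) and 19.2 kcal/mol at ωB97M-V/def2-TZVP.

How does each of these compare with the energies of the geometry optimisation? One change at a time, going from B3LYP-D3(BJ)/def2-SVP to B3LYP/6-31G(d)//B3LYP-D3(BJ)/def2-SVP, in electronic energy in the gas phase, raises the barrier, counted from the separated molecules, by 10.6 kcal/mol. Next, going from B3LYP-D3(BJ)/def2-SVP to PBE0-D3(BJ)/def2-TZVP//B3LYP-D3(BJ)/def2-SVP, in electronic energy in the gas phase, raises the barrier, counted from the separated molecules, by 1.9 kcal/mol. The third comparison is this one: going from B3LYP-D3(BJ)/def2-SVP to ωB97X-D/6-311+G(d,p)//B3LYP-D3(BJ)/def2-SVP, in electronic energy in the gas phase, raises the barrier, counted from the separated molecules, by 6.7 kcal/mol.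

What does a continuum medium do to the same saddle point? At B3LYP-D3(BJ)/def2-SVP, in electronic energy, a conductor-like polarizable continuum model of acetonitrile in place of the gas phase raises the barrier, counted from the separated molecules, by 2.2 kcal/mol. Beside that, at B3LYP-D3(BJ)/def2-SVP, in electronic energy, the SMD (solvation model based on density) continuum model of acetonitrile in place of the gas phase raises the barrier, counted from the separated molecules, by 2.9 kcal/mol. Then, at B3LYP-D3(BJ)/def2-SVP, in electronic energy, a conductor-like polarizable continuum model of toluene in place of the gas phase raises the barrier, counted from the separated molecules, by 1.2 kcal/mol. Finally, at B3LYP-D3(BJ)/def2-SVP, in electronic energy, the SMD (solvation model based on density) continuum model of toluene in place of the gas phase raises the barrier, counted from the separated molecules, by 2.5 kcal/mol.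

Where does the step lead?

The path shows a reaction energy of -95.8 kcal/mol between the minima at the two ends of the path, in electronic energy at B3LYP-D3(BJ)/def2-SVP in the gas phase.

The step has a reaction energy of -99.8 kcal/mol between the minima at the two ends of the path, in electronic energy at ωB97M-V/def2-TZVP//B3LYP-D3(BJ)/def2-SVP in the gas phase.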